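`C/[CH:8]=[C:9](\C)[CH:6]=O`

The ring of atoms in which the bonds change is, at the saddle point, a ring of four: H6, C6, C9 and C8, in the step `C/[CH:8]=[C:9](\C)[CH:6]=O>>C[CH2:8][C:9](C)=[C:6]=O`. The steps of one class all share one pattern of changing bonds between the same elements; in this step a carbon-hydrogen bond forms, a carbon-hydrogen bond breaks, a carbon-carbon single bond becomes a double bond and a carbon-carbon double bond becomes a single bond; the members are steps that start from one molecule, taken from a public data set and computed anew. The sorting looks at the changing bonds and at which of them share an atom, at nothing beyond in the molecule; the members hold up to 8 non-hydrogen atoms.

The reactant is an open-chain unsaturated aldehyde of five carbon atoms. Its formyl carbon, C6, bears H6 and the oxygen and is joined to C9. C9 carries a methyl group and is joined by the carbon-carbon double bond to C8, which carries a methyl group and one hydrogen. C6 and C8 stand at the two ends of a chain of three carbon atoms with C9 between them, and H6 is exchanged between these two ends. The bond C6-H6 breaks and the new bond C8-H6 forms. Within the chain, C9-C6 rises to a double bond and C9-C8 drops to a single bond. The drawing fixes these four changes and says nothing of their timing at the saddle point. The product is a ketene: C6 now bears only C9 and the oxygen, and C8, with two hydrogens and its methyl group, has become an ethyl group on C9, beside the methyl group there.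

The two barriers are taken from the minimum at the reactant end of the path; one level serves throughout, B3LYP-D3(BJ)/def2-SVP, for geometries and harmonic frequencies too; free energies are for an ideal gas at 1 atm, 298.15 K; in this class one molecule passes through the saddle point. To the electronic barrier are added the changes in zero-point energy and thermal enthalpy and the entropy term, which is minus the temperature times the change in entropy. For this step the calculation gives 69.6 kcal/mol in electronic energy and 65.7 kcal/mol in free energy: its correction is -3.9 kcal/mol. Counted over 194 of the class's steps, the correction has a median of -3.8 kcal/mol; the middle four fifths reach from -4.5 kcal/mol to -2.9 kcal/mol; the step told here lies inside that range. To estimate a further step of this class, take 3.8 kcal/mol off its electronic barrier and expect to be within 0.9 kcal/mol, as for at least four in five counted steps. Here: 65.8 kcal/mol with the median correction, 65.7 kcal/mol by the calculation: 0.1 kcal/mol apart, inside the margin.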